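Question: which bonds are made and broken in the step `CC(C)(C)/[CH:7]=[C:9](\F)[CH+][CH:2]=[CH2:1]>>CC(C)(C)[C@H:7]1[CH2:1][CH+:2]C=[C:9]1F`, and what barrier does the calculation give for it?

As drawn, from left to right, this step is a 4 pi electrocyclic ring closure of a pentadienyl cation.

The one bond to be made is C1-C7, between the two ends of the five-carbon chain. No bond is broken outright: C1-C2 drops to a single bond, and C9-C7 drops to a single bond.

The reactant is an open cation with one formal positive charge, drawn on the unlabelled carbon that links C2 to C9. On one side of that carbon stands a vinyl group, in which C2 is double-bonded to the methylene end C1. On the other side stands C9, which bears a fluorine atom and a double bond to C7. C7 bears one hydrogen and a tert-butyl group, and as drawn the tert-butyl group and the fluorine lie on the same side of that double bond. Of the two atoms that join, C1 carries two hydrogens and no other substituent, while C7 carries the tert-butyl group; the fluorine stands on C9, directly bonded to C7.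

The product holds a new five-membered carbocycle, closed by C1-C7. C1 is now a ring methylene, C7 is a stereocentre drawn with one configuration, C2 holds the formal positive charge, and C9 keeps its fluorine and has a double bond to the formerly cationic carbon.

Both barriers are electronic energies in the gas phase, counted from the reactant at its lowest located minimum, on geometries from B3LYP-D3(BJ)/def2-SVP.

+0.1 kcal/mol: by so much this step's barrier moves from B3LYP-D3(BJ)/def2-SVP, 12.6 kcal/mol, to B3LYP-D3(BJ)/def2-TZVP, 12.7 kcal/mol.

In its class, 188 steps computed alike, the same change comes to 0.0 kcal/mol in the median and to between -0.8 kcal/mol and +0.4 kcal/mol in eight of ten: this step lies inside that span.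

Between B3LYP-D3(BJ)/def2-SVP and B3LYP-D3(BJ)/def2-TZVP the class's median move is small, 0.0 kcal/mol: on a next step of this class computed alike it is the allowance that counts: 0.8 kcal/mol around the barrier at B3LYP-D3(BJ)/def2-SVP with the median added, as in eight of ten or more of these steps.

For this step too the sum came within the allowance: 12.6 kcal/mol, 0.1 kcal/mol from its barrier at B3LYP-D3(BJ)/def2-TZVP; without the median added the miss is 0.1 kcal/mol; this step is one of the 188 steps counted.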